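How high is the barrier for `CC(C)(C)O[C@@:2](Oc1ccccc1)([N@@H+:1](CC1CCCCC1)C[C@H](O)[C@H](c1ccccc1)n1ccc2ccccc21)[O-:7].[nH:4]1[c:6](=[O:3])cccc1>>c1(ccccc1)[C@@H]([C@H](C[N:1]([C@:2]([OH:7])(Oc1ccccc1)OC(C)(C)C)CC1CCCCC1)O)n1ccc2c1cccc2.[OH:3][c:6]1[n:4]cccc1`, and where do the two moving protons sit at the saddle point?

At first sight the forecaster pictured the pyridone as a shuttle bridging the two charged sites of the adduct. Before we follow that thought, let us read the drawing together. On the left, C2 carries a tert-butoxy group, a phenoxy group, the negatively charged O7 and the positively charged N1, and N1 bears H1. The pyridone bears H4 on N4, and O3 is doubly bonded to C6. On the right, O7 bears the former H4 and O3 bears the former H1. Two bonds form, O7-H4 and H1-O3, and two break, N1-H1 and N4-H4. As drawn, the step is a proton relay through 2-pyridone that turns a zwitterionic tetrahedral adduct into the neutral form.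

Now back to the forecaster, who had three things to guess: the barrier and the two new bonds at the saddle point. The forecaster reasoned that separated charges on neighbouring centres would be poorly stabilised in the gas phase. The reactants should therefore lie high, and the step should run strongly downhill. It assumed that the pyridone would need little reorganisation. It judged the main cost to be the stretching of N4-H4 and N1-H1, along with some amide-like character lost in the pyridone. The forecaster concluded that the barrier should be low.

For the first proton the forecaster judged O7 to be by far the strongest base present. It reasoned that the N4-H4 bond was polarised towards O7, so H4 should move first. It expected H4 to be largely transferred at the transition state, somewhat closer to O7 than to N4. For H1 the forecaster expected something different. It judged N1 to be a hindered nitrogen. It thought that O3 would turn strongly basic only once the pyridone had lost H4, so that transfer should come second. H1 should sit mainly on N1 in the transition state, with a weak contact to O3.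

Now we can set numbers beside all of this, and we need an energy for that. Gas-phase electronic energy is meant, measured from the path's first minimum; in that minimum the molecules lie together as one complex. The source of both energies and geometries is the neural network potential OrbMol v2.

For the height of the step, the calculation shows an 8.3 kcal/mol barrier. The blind guess of 4.0 kcal/mol for the barrier lies 4.3 kcal/mol under the calculated value. A single arrangement and conformer of the partners was followed, and a lower one is not ruled out.

On to the geometry, one picture at a time. The optimised reactants have N1-H1 measuring 1.04 Å at the reactant end of the path and N4-H4 at 1.04 Å at the start of the path. On the other side of the step we find O7-H4 at 1.00 Å in the path's last minimum and H1-O3 at 0.99 Å at the product end.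

For the saddle point between them, lengths alone are a thin description, so we add bond orders. GFN2-xTB yielded the Wiberg bond orders. Around the two ends of the relay, the transition state has C2-O7 with a bond order of 1.08 at the saddle point, N1-C2 with a bond order of 0.85 and O3-C6 with a bond order of 1.30. The two bonds that break appear there with N1-H1 with a bond order of 0.54 and N4-H4 with a bond order of 0.19. In lengths, N4-H4 in the transition state, 1.54 Å, is longer than N1-H1, 1.20 Å. The two new bonds appear with O7-H4 with a bond order of 0.67 at the transition state and H1-O3 with a bond order of 0.34.

Now take the new bond to H4, where the saddle point has O7-H4 of length 1.05 Å at the saddle. The forecast of 1.17 Å for O7-H4 is 0.12 Å longer than the calculated value.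

That leaves the bond to H1, and the same structure has H1-O3 measuring 1.32 Å at the saddle point. The forecast of 1.50 Å for H1-O3 is 0.18 Å longer than the calculated value. The potential imitates ωB97M-V/def2-TZVPD. To agree with DFT on steps of this kind, the energy of the saddle point was lowered by three tenths of a kcal/mol. The electronic energies include no zero-point energy, and a hydrogen moves in this step.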